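Which bonds change in this step of a boron compound, between which atoms, and what barrier does the calculation give for it? The step as drawn is `C[B:7](C)[CH2:9]/[CH:8]=[CH:5]/c1ccc(C#N)cc1>>C[B:7](C)[C@@H:5](c1ccc(C#N)cc1)[CH:8]=[CH2:9]`: two methyl groups sit on the boron atom B7, and a benzene ring bearing a cyano group sits on C5. As drawn, from left to right, this step is a 1,3-borotropic shift of an allylboron compound.

In the reactant, B7 carries its two methyl groups and the methylene carbon C9. C9 is joined by a single bond to C8, and C8 is joined by a double bond to C5, so these three carbons form an allyl unit with boron on one end and the aryl ring on the other. C8 and C5 each bear one hydrogen, and C9 bears two. The double bond is drawn as the trans isomer. The cyano group stands para to C5, on the ring carbon opposite the one bonded to C5.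

Four bonds change in the same step. B7-C5 forms and B7-C9 breaks, so boron passes from one end of the allyl unit to the other. C9-C8 rises to a double bond, and C8-C5 drops to a single bond. The bonds to the two methyl groups and to the aryl ring stay as they are, and neither molecule carries a formal charge.

In the product, C5 is a stereocentre bearing boron, hydrogen, the aryl ring and C8, while C8 and C9 make up a terminal vinyl group.

Gas phase, electronic energies, barriers from the reactant at its lowest located minimum; the geometries come from B3LYP-D3(BJ)/def2-SVP. The barrier of this step: 12.0 kcal/mol at M06-2X/def2-TZVP; 13.4 kcal/mol at ωB97M-V/def2-TZVP; the move, +1.4 kcal/mol. For that change the class's median is +1.6 kcal/mol over 49 steps computed alike; eight of ten lie between +1.3 kcal/mol and +1.7 kcal/mol; this step lies inside that span. What to allow for on a next step of this class computed alike: 0.3 kcal/mol around the barrier at M06-2X/def2-TZVP with the class's median added, as in eight of ten or more of these steps. For this step the sum is 13.6 kcal/mol and the barrier at ωB97M-V/def2-TZVP 13.4 kcal/mol: 0.2 kcal/mol apart, within the allowance; without the median added the miss is 1.4 kcal/mol; this step is itself among the 49 steps counted.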